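`FC(F)[C@@:4]12O[C@@H:7]([CH:8]=[CH:6]1)[C:1](C(F)(F)F)=[C:5]2C(F)(F)F>>FC(F)[c:4]1o[cH:7][c:1](C(F)(F)F)[c:5]1C(F)(F)F.[CH:6]#[CH:8]`

`COC(=O)C[C@:4]12O[C@H:7]([CH:8]=[CH:6]1)[C:1](C(F)(F)F)=[C:5]2C(F)(F)F>>COC(=O)C[c:4]1o[cH:7][c:1](C(F)(F)F)[c:5]1C(F)(F)F.[CH:6]#[CH:8]`

The two reactions shown share their class: either one, taken from left to right as drawn, is a retro-Diels-Alder loss of an alkyne from a 7-oxanorbornadiene to a furan.

Same in both reactions: the left-hand side is one bicyclic molecule in which an oxygen bridges C4 and C7. Two carbon bridges join those same two atoms: C5 and C1, double-bonded to each other and each bearing a trifluoromethyl group, and C6 and C8, double-bonded to each other with a hydrogen on each. The right-hand side is two molecules: a furan, whose five-membered ring runs through the oxygen, C4, C5, C1 and C7, and the alkyne made of C8 and C6.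

Gone on the right-hand side, in both members: C4-C6 and C7-C8 break. With both bonds cut, C6 and C8 have no link left to the rest of the molecule. New on the right-hand side: C4-C5 rises to a double bond, C1-C7 rises to a double bond, and C8-C6 rises to a triple bond, while C5-C1 drops to a single bond.

The one group that changes is the substituent on C4: a difluoromethyl group in the difluoromethyl member, a (methoxycarbonyl)methyl group in the (methoxycarbonyl)methyl member. On the left-hand side it sits directly on C4, an atom whose bonds change: C4 is one end of C4-C6 and of C4-C5. On the right-hand side it is on C4 of the furan, a ring carbon next to the oxygen and to C5. In the (methoxycarbonyl)methyl member a methylene carbon stands between C4 and the ester group.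

Reactants and products keep the structures optimised at B3LYP-D3(BJ)/def2-SVP, at whichever level their energy is computed; reaction energies are ranked with their signs, the more negative being the lower, and not ranked at 1.0 kcal/mol or less apart; what is compared throughout is the electronic reaction energy in the gas phase; both reaction energies are defined alike: the difference between the separate, relaxed molecules of the two sides, with the left-hand side subtracted.

Taken at B3LYP/def2-SVP, the reaction energy is 11.5 kcal/mol in the difluoromethyl member's case and 7.8 kcal/mol in the (methoxycarbonyl)methyl member's; the two differ by 3.7 kcal/mol, with the (methoxycarbonyl)methyl member the lower.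

At B3LYP-D3(BJ)/def2-SVP the reaction energy of the difluoromethyl member is 18.1 kcal/mol and that of the (methoxycarbonyl)methyl member 14.3 kcal/mol; the difference comes to 3.8 kcal/mol, and the lower value belongs to the (methoxycarbonyl)methyl member.

The difference, the (methoxycarbonyl)methyl member's reaction energy less the difluoromethyl member's, is what a formal exchange would cost or give: the (methoxycarbonyl)methyl member's reaction forwards together with the difluoromethyl member's backwards.

Putting B3LYP-D3(BJ)/def2-SVP in place of B3LYP/def2-SVP shifts the difluoromethyl member's reaction energy by +6.6 kcal/mol and the (methoxycarbonyl)methyl member's by +6.5 kcal/mol: the difference goes from -3.7 kcal/mol to -3.8 kcal/mol, a change of 0.1 kcal/mol.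

From 157 reactions of this class 202 pairs were formed and counted: a reaction energy shifts by 7.0 kcal/mol in the median, a difference by 0.3 kcal/mol (sizes only); eight in ten differences change by 0.9 kcal/mol at most; ranking is possible at B3LYP/def2-SVP for 103 pairs: at B3LYP-D3(BJ)/def2-SVP the ranking comes out the same in 98, opposite in none, too close to call in 5; this pair is part of that count.

If the pair is a new one of this class, take the difference at B3LYP-D3(BJ)/def2-SVP to be its value at B3LYP/def2-SVP: within 0.9 kcal/mol of that value eight times out of ten; the lower member stays the lower in 98 of 103 pairs that can be ranked; single reaction energies are shifted at least twice as much, 7.0 kcal/mol against 0.3 kcal/mol in the median; what is measured is the change of level, not the error of either level.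

For this pair the rule is off by 0.1 kcal/mol, a miss within the 0.9 kcal/mol that covers eight pairs in ten; the ranking is the same both times: the (methoxycarbonyl)methyl member lies lower at B3LYP/def2-SVP and at B3LYP-D3(BJ)/def2-SVP.

How often such an estimate holds was counted on some computed cases of the class; for further cases it may hold less often.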